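Begin with the bonds, and read them off the drawn step: `C[N+:2](=[CH2:4])[N-:9]C(=O)C(F)(F)F.C/[CH:1]=[CH:8]/C>>C[N:2]1[CH2:4][C@H:1](C)[C@@H:8](C)[N:9]1C(=O)C(F)(F)F`. What has to be made? C4-C1 forms, and N9-C8 forms, so two new bonds join the two molecules. What has to give way? C4-N2 drops to a single bond, and C1-C8 drops to a single bond. Where do these atoms sit? C4 is a methylene end bonded to N2, which carries a methyl group and a formal positive charge. N9 carries a formal negative charge and the trifluoroacetyl group. C1 and C8 are the two alkene carbons, and each of them bears a methyl group. N2 stays bonded to N9, so the product holds a five-membered ring of N2, C4, C1, C8 and N9, and you can see that it has no formal charges.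

As drawn, from left to right, this step is a 1,3-dipolar cycloaddition of an azomethine imine to an alkene.

The saddle point and the minima on both sides were optimised at B3LYP-D3(BJ)/def2-SVP, and every other level you meet today is a single point on those geometries. That leaves you with some open questions. How high is the barrier at the geometry's own level? What number does each single point give? And how far does each of those numbers stand from the geometry's own?

Start with the geometry's own level. What follows is electronic energy at B3LYP-D3(BJ)/def2-SVP in the gas phase, with each barrier counted from the separated molecules, wherever nothing else is named. The calculation finds a barrier that comes to 4.8 kcal/mol above the separated molecules, in electronic energy at B3LYP-D3(BJ)/def2-SVP in the gas phase.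

Now the single points, five of them. The first pair you read is a barrier that comes to 14.2 kcal/mol above the separated molecules, in electronic energy at B3LYP/6-31G(d)//B3LYP-D3(BJ)/def2-SVP in the gas phase and a barrier that comes to 14.6 kcal/mol above the separated molecules, in electronic energy at B3LYP/def2-SVP//B3LYP-D3(BJ)/def2-SVP in the gas phase. Next on your list stands a barrier that comes to 7.9 kcal/mol above the separated molecules, in electronic energy at M06-2X/6-31G(d)//B3LYP-D3(BJ)/def2-SVP in the gas phase, and beside it a barrier that comes to 9.5 kcal/mol above the separated molecules, in electronic energy at M06-2X/6-311+G(d,p)//B3LYP-D3(BJ)/def2-SVP in the gas phase. The last single point delivers a barrier that comes to 9.6 kcal/mol above the separated molecules, in electronic energy at ωB97X-D/6-311+G(d,p)//B3LYP-D3(BJ)/def2-SVP in the gas phase.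

What about the two ends of the path? For the geometry's own level you have a reaction energy of -46.3 kcal/mol between the separate, relaxed molecules of the two sides, in electronic energy at B3LYP-D3(BJ)/def2-SVP in the gas phase. The first pair of single points gives a reaction energy of -36.8 kcal/mol between the separate, relaxed molecules of the two sides, in electronic energy at B3LYP/6-31G(d)//B3LYP-D3(BJ)/def2-SVP in the gas phase and a reaction energy of -36.9 kcal/mol between the separate, relaxed molecules of the two sides, in electronic energy at B3LYP/def2-SVP//B3LYP-D3(BJ)/def2-SVP in the gas phase. The next pair gives a reaction energy of -52.8 kcal/mol between the separate, relaxed molecules of the two sides, in electronic energy at M06-2X/6-31G(d)//B3LYP-D3(BJ)/def2-SVP in the gas phase and a reaction energy of -48.0 kcal/mol between the separate, relaxed molecules of the two sides, in electronic energy at M06-2X/6-311+G(d,p)//B3LYP-D3(BJ)/def2-SVP in the gas phase. The last single point gives a reaction energy of -49.0 kcal/mol between the separate, relaxed molecules of the two sides, in electronic energy at ωB97X-D/6-311+G(d,p)//B3LYP-D3(BJ)/def2-SVP in the gas phase.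

Now set each barrier beside the geometry's own number, and keep the order you have just used. Take the first single point: from B3LYP-D3(BJ)/def2-SVP to B3LYP/6-31G(d)//B3LYP-D3(BJ)/def2-SVP the barrier, counted from the separated molecules, rises by 9.4 kcal/mol; both barriers are in electronic energy in the gas phase. Take the second: from B3LYP-D3(BJ)/def2-SVP to B3LYP/def2-SVP//B3LYP-D3(BJ)/def2-SVP the barrier, counted from the separated molecules, rises by 9.8 kcal/mol; both barriers are in electronic energy in the gas phase. What do you find at the third? There, from B3LYP-D3(BJ)/def2-SVP to M06-2X/6-31G(d)//B3LYP-D3(BJ)/def2-SVP the barrier, counted from the separated molecules, rises by 3.1 kcal/mol; both barriers are in electronic energy in the gas phase. And at the fourth? There, from B3LYP-D3(BJ)/def2-SVP to M06-2X/6-311+G(d,p)//B3LYP-D3(BJ)/def2-SVP the barrier, counted from the separated molecules, rises by 4.7 kcal/mol; both barriers are in electronic energy in the gas phase. That leaves the fifth, and for it, from B3LYP-D3(BJ)/def2-SVP to ωB97X-D/6-311+G(d,p)//B3LYP-D3(BJ)/def2-SVP the barrier, counted from the separated molecules, rises by 4.8 kcal/mol; both barriers are in electronic energy in the gas phase.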